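`COC(=O)c1ccc([C:1](=O)[O:9]/[CH:8]=[CH:2]\[C:3](C)=[O:7])cc1>>COC(=O)c1ccc([C:1](=O)[O:7]/[C:3](C)=[CH:2]\[CH:8]=[O:9])cc1`

`C[C:3](=[O:7])/[CH:2]=[CH:8]\[O:9][CH:1]=O>>C/[C:3]([O:7][CH:1]=O)=[CH:2]/[CH:8]=[O:9]`

Each of the two reactions drawn here, read from left to right, is a 1,5-shift of an acyl group between the two oxygens of an enol ester of a 1,3-dicarbonyl compound.

One thing differs between the two drawings: the group on C1. In the 4-(methoxycarbonyl)phenyl member, C1 carries a benzene ring with a methyl ester at the para position. In the hydrogen member, C1 carries a hydrogen atom. C1 is the carbonyl carbon of the acyl group that shifts. The changed group is therefore bonded directly to a reacting atom, one that makes a bond and breaks a bond in this reaction.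

Apart from that group, the two reactants are drawn alike. O9 is the ester oxygen, bonded to C1 on one side and to C8 on the other. C8 bears one hydrogen and is double-bonded to C2, which also bears one hydrogen and is joined to C3. C3 is a ketone carbon, holding a methyl group and the carbonyl oxygen O7.

In both reactions, O7-C1 forms and O9-C1 breaks. Along the chain, O7-C3 drops to a single bond, C3-C2 rises to a double bond, C2-C8 drops to a single bond, and C8-O9 rises to a double bond. Each product is again an enol ester. Its acyl group sits on O7, C3 holds O7 and the methyl group and is double-bonded to C2, and C8 and O9 form an aldehyde.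

Gaps of 1.0 kcal/mol or less are left uncalled; the zero of both barriers is the reactant at its lowest located minimum; the numbers compared are electronic energies in the gas phase; both levels are asked on one set of geometries, optimised at B3LYP-D3(BJ)/def2-SVP.

At B3LYP-D3(BJ)/def2-SVP the barrier is 18.9 kcal/mol for the 4-(methoxycarbonyl)phenyl member and 14.5 kcal/mol for the hydrogen member; the gap is 4.4 kcal/mol, and the lower barrier is the hydrogen member's.

At B3LYP-D3(BJ)/def2-TZVP the calculation gives 18.7 kcal/mol for the 4-(methoxycarbonyl)phenyl member and 14.5 kcal/mol for the hydrogen member; the hydrogen member's is the lower by 4.2 kcal/mol.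

Set against B3LYP-D3(BJ)/def2-SVP, B3LYP-D3(BJ)/def2-TZVP moves the 4-(methoxycarbonyl)phenyl member's barrier by -0.2 kcal/mol and the hydrogen member's by 0.0 kcal/mol; the gap, the hydrogen member's barrier less the 4-(methoxycarbonyl)phenyl member's, goes from -4.4 kcal/mol to -4.2 kcal/mol: a move of 0.2 kcal/mol.

Among 311 counted pairs that 235 reactions of the class form, a barrier's move has a median size of 0.3 kcal/mol, a gap's move one of 0.3 kcal/mol, and eight of ten gaps move by no more than 0.7 kcal/mol; where the gap is called at B3LYP-D3(BJ)/def2-SVP, in 175 pairs, the order holds at B3LYP-D3(BJ)/def2-TZVP in 144, turns in none and is too close to call in 31; this pair is among those counted.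

Turning to a further pair of the class, the gap at B3LYP-D3(BJ)/def2-SVP stands for the gap at B3LYP-D3(BJ)/def2-TZVP, give or take 0.7 kcal/mol in eight cases of ten; the barriers themselves move no further in this class: 0.3 kcal/mol in the median against 0.3 kcal/mol; these numbers leave aside how near either level comes to the truth.

This pair's gap moves by 0.2 kcal/mol, within the 0.7 kcal/mol that eight of ten keep; and the order stands: the lower barrier is the hydrogen member's at B3LYP-D3(BJ)/def2-SVP and at B3LYP-D3(BJ)/def2-TZVP.

How often such an estimate holds was counted on some computed cases of the class; for further cases it may hold less often.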